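Notes to self on the cycloaddition `C/[N+:2]([CH2-:7])=[CH:9]\C#N.Cl[C:3]#[CH:8]>>C[N:2]1[CH2:7][CH:8]=[C:3](Cl)[C@@H:9]1C#N`. Start with who carries what. In `C/[N+:2]([CH2-:7])=[CH:9]\C#N` the nitrogen N2 bears a methyl group and the formal positive charge. On one side of N2 sits C7, an unsubstituted methylene end with the formal negative charge. On the other side sits C9, drawn with a double bond to N2 and carrying the cyano group. In `Cl[C:3]#[CH:8]` the triple bond joins C3, which holds the chlorine, and C8, which holds only a hydrogen.

The product `C[N:2]1[CH2:7][CH:8]=[C:3](Cl)[C@@H:9]1C#N` is a five-membered ring. Reading around it: N2, C7, C8, C3, C9. So the substituted ends meet each other and the unsubstituted ends meet each other. C9-C3 forms, linking the cyano-bearing carbon to the chlorine-bearing carbon. C7-C8 forms between the methylene end and the terminal alkyne carbon. C3-C8 drops to a double bond, and N2-C9 drops to a single bond. All charges drawn in the starting material are gone in the product, and C9 becomes a stereocentre.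

The saddle point and the minima on both sides were optimised at B3LYP-D3(BJ)/def2-SVP; every other level below is a single point on those geometries. Open questions: how high is the barrier at the geometry's own level, and what do the other two levels make of it? How far apart do the reaction energies lie?

Convention before any energy: unless something else is named, an energy here is an electronic energy at B3LYP-D3(BJ)/def2-SVP in the gas phase, and a barrier is counted from the separated molecules.

At the geometry's own level the calculation finds a barrier of 0.3 kcal/mol in electronic energy above the separated molecules at B3LYP-D3(BJ)/def2-SVP in the gas phase. The ring closure comes with a -79.0 kcal/mol reaction energy in electronic energy between the separate, relaxed molecules of the two sides at B3LYP-D3(BJ)/def2-SVP in the gas phase.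

Next the level that keeps the same functional name. The single points yield a barrier of 6.1 kcal/mol in electronic energy above the separated molecules at B3LYP/6-31G(d)//B3LYP-D3(BJ)/def2-SVP in the gas phase. As a shift, going from B3LYP-D3(BJ)/def2-SVP to B3LYP/6-31G(d)//B3LYP-D3(BJ)/def2-SVP, in electronic energy in the gas phase, raises the barrier, counted from the separated molecules, by 5.8 kcal/mol. For the whole step this level has a -76.5 kcal/mol reaction energy in electronic energy between the separate, relaxed molecules of the two sides at B3LYP/6-31G(d)//B3LYP-D3(BJ)/def2-SVP in the gas phase.

Then the third level. Here the step shows a barrier of 2.4 kcal/mol in electronic energy above the separated molecules at ωB97X-D/def2-SVP//B3LYP-D3(BJ)/def2-SVP in the gas phase. Its companion number is a -87.7 kcal/mol reaction energy in electronic energy between the separate, relaxed molecules of the two sides at ωB97X-D/def2-SVP//B3LYP-D3(BJ)/def2-SVP in the gas phase. Against the geometry's own level, going from B3LYP-D3(BJ)/def2-SVP to ωB97X-D/def2-SVP//B3LYP-D3(BJ)/def2-SVP, in electronic energy in the gas phase, raises the barrier, counted from the separated molecules, by 2.1 kcal/mol. Outside that comparison, ωB97M-V/def2-TZVP, which benchmarks usually find more accurate, gives this step a reaction energy of -83.6 kcal/mol on the same geometries.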